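`Cl[C:2](=[CH2:1])[CH2:4][N:5]=[N+:7]=[N-:3]`

Trust the drawing and nothing beyond it for now. C2 is the middle carbon of a three-carbon chain and carries the chlorine. On the left, C2 is doubly bonded to C1, a methylene end, and singly bonded to C4, a methylene carbon that holds the azide group through N5. That azide group runs N5, N7, N3: N7 stands in the centre with the formal positive charge, and N3 stands at the terminus with the formal negative charge. The reaction as drawn is `Cl[C:2](=[CH2:1])[CH2:4][N:5]=[N+:7]=[N-:3]>>Cl[C:2]([CH2:1][N:3]=[N+:7]=[N-:5])=[CH2:4]`.

Read the right side with the same care. There C1 holds the azide group through N3, C4 is the methylene end, doubly bonded to C2, and N5 stands at the terminus with the formal negative charge. The chlorine stays on C2, and N7 stays in the centre of the azide group. Counting bonds across the two sides, N3-C1 forms and N5-C4 breaks, while C2-C1 drops to a single bond and C4-C2 rises to a double bond. As drawn, from left to right, this step is a [3,3]-sigmatropic shift of an allylic azide (Winstein rearrangement). The molecules on the two sides of this step are the same, though atoms have changed places: the step is degenerate.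

Neither drawing holds a distance or an energy; those come from the calculation alone. A sceptic fixes the terms in the open. Throughout, the level is B3LYP-D3(BJ)/def2-SVP in the gas phase, the energies are given in electronic energy and a barrier is counted from the minimum at the reactant end of the path, unless something else is named. Also, by bond order is meant the Wiberg bond order in the IAO basis, by charge the IAO charge.

Now the atoms themselves. Take N3 and C1, and N5 and C4: where do they stand at the opening of the stretch? At 1% of the stretch of the path in which the bonds change, the electronic energy at B3LYP-D3(BJ)/def2-SVP in the gas phase is 8.8 kcal/mol above the minimum at the reactant end of the path, with N3-C1 at 2.67 Å (bond order 0.04), N5-C4 at 1.52 Å (0.89).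

Where does the transition state lie? The transition state is reached at 50% of the stretch of the path in which the bonds change.

How high does that saddle point stand, at the level of the geometry and at the second level? The calculation gives a barrier of 26.8 kcal/mol at B3LYP-D3(BJ)/def2-SVP in the gas phase, in electronic energy, above the minimum at the reactant end of the path. Beside it stands a barrier of 28.4 kcal/mol at ωB97M-V/def2-TZVP//B3LYP-D3(BJ)/def2-SVP in the gas phase, in electronic energy, above the minimum at the reactant end of the path.

And the two bonds at that point, N3-C1 and N5-C4: what length and bond order does each have? At 50% of the stretch of the path in which the bonds change, the electronic energy at B3LYP-D3(BJ)/def2-SVP in the gas phase is 26.8 kcal/mol above the minimum at the reactant end of the path, with N3-C1 at 2.04 Å (bond order 0.40), N5-C4 at 2.04 Å (0.41).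

What share of their change in bond order has been made there? The two forming and breaking bonds have made 50% of their change in bond order at the transition state, on average: by that measure (under 40% early, over 60% late) it is central; where it lies on the way, in per cent of the stretch, is another measure. Along the path the bonds change in one stage.

Turn to the other side of the stretch. Where do N3 and C1 stand now, and N5 and C4? At 99% of the stretch of the path in which the bonds change, the electronic energy at B3LYP-D3(BJ)/def2-SVP in the gas phase is 8.9 kcal/mol above the minimum at the reactant end of the path, with N3-C1 at 1.52 Å (bond order 0.89), N5-C4 at 2.67 Å (0.04). At 99% of that stretch the path is not yet at its end: the energy there lies 8.9 kcal/mol above the minimum at the product end of the path. Next comes a reaction energy of 0.0 kcal/mol at B3LYP-D3(BJ)/def2-SVP in the gas phase, in electronic energy, between the minima at the two ends of the path.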